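`[CH3:3][OH:7].COCC[C:9](C)=[O:8]`

The bonds that have to be made are H3-C9 and H7-O8, and those that have to be broken are H3-C3 and O7-H7, in the reaction `[CH3:3][OH:7].COCC[C:9](C)=[O:8]>>[CH2:3]=[O:7].COCC[C@H:9](C)[OH:8]`. The step drawn here, read from left to right, is an uncatalysed transfer of two hydrogens from an alcohol to a carbonyl group. The alcohol is methanol, `[CH3:3][OH:7]`: its carbon C3 bears three hydrogens, H3 among them, and its oxygen O7 bears H7. The carbonyl partner is a ketone, `COCC[C:9](C)=[O:8]`, whose carbonyl carbon C9 bears a methyl group and a methoxyethyl chain and is double-bonded to O8. H3 passes from C3 to C9, and H7 passes from O7 to O8. C3-O7 rises to a double bond, and C9-O8 drops to a single bond. The products are formaldehyde, `[CH2:3]=[O:7]`, and the secondary alcohol `COCC[C@H:9](C)[OH:8]`, in which C9 is a stereocentre bearing the former H3, and O8 bears the former H7. Measured from the separated molecules, the two barriers share one level, B3LYP-D3(BJ)/def2-SVP in the gas phase, which also gave geometries and harmonic frequencies; in this class two molecules meet at the saddle point. No vibration is ever at rest; what all of them keep at absolute zero is the zero-point energy, and its change enters the barrier. This step has an electronic barrier of 21.3 kcal/mol; with zero-point energy it stands at 19.1 kcal/mol: a correction of -2.2 kcal/mol. 131 of this class's steps give a median correction of -2.4 kcal/mol; their middle four fifths span -2.9 kcal/mol to -2.0 kcal/mol; the step told here lies inside that range. An estimate for a further step of the class: its electronic barrier with 2.4 kcal/mol taken off, give or take 0.5 kcal/mol; at least four counted steps in five bear that out. Checked on this step itself: 18.9 kcal/mol from the rule, 19.1 kcal/mol from the calculation, a distance of 0.2 kcal/mol, inside the margin. B3LYP-D3(BJ)/def2-SVP puts this step's electronic barrier too low: on the same geometries ωB97M-V/def2-TZVP gives 31.5 kcal/mol.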